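`C1C[N+:7]([O-:6])=[CH:9]C1.CC[N:3]=[C:5]=[S:8]`

Look at what is drawn. On the left stands a five-membered ring. In that ring N7 carries O6 and a formal positive charge, O6 carries the negative charge, and N7 is double-bonded to C9, a ring carbon with one hydrogen. The partner has an ethyl group on N3, N3 is double-bonded to C5, and C5 is double-bonded to S8. Here is the whole step: `C1C[N+:7]([O-:6])=[CH:9]C1.CC[N:3]=[C:5]=[S:8]>>CC/[N:3]=[C:5]1\[C@H:9]2CCC[N:7]2[O:6][S:8]1`. What changes? C9-C5 forms, O6-S8 forms, C9-N7 drops to a single bond, and C5-S8 drops to a single bond. A new ring closes through C5, C9, N7, O6 and S8.

The step drawn here, read from left to right, is a 1,3-dipolar cycloaddition of a nitrone to an isothiocyanate. This way round at the carbon-sulfur double bond is one of several ways in which these two partners could add: at either double bond of the isothiocyanate group, and either way round at each; calculation alone does not settle which way such partners take in an experiment.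

How high is the barrier of this step? And once you have a number, what kind of energy is it, and from which zero is it counted? You need a convention before you can talk about heights: unless something else is named, barriers are counted from the separated molecules and given in electronic energy, in the gas phase, at ωB97M-V/def2-TZVP//B3LYP-D3(BJ)/def2-SVP. For this saddle point the calculation finds a barrier that comes to 28.1 kcal/mol in electronic energy above the separated molecules at ωB97M-V/def2-TZVP//B3LYP-D3(BJ)/def2-SVP in the gas phase.

What does zero-point energy do? The saddle point now has a barrier that comes to 29.1 kcal/mol in electronic energy with zero-point energy above the separated molecules at ωB97M-V/def2-TZVP//B3LYP-D3(BJ)/def2-SVP in the gas phase. And enthalpy? Here you read a barrier that comes to 28.3 kcal/mol in enthalpy above the separated molecules at ωB97M-V/def2-TZVP//B3LYP-D3(BJ)/def2-SVP in the gas phase.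

What is a free energy of activation? It is the gap between the transition state and the starting molecules in their standard state at a given temperature.

Begin with the harmonic treatment: the saddle point carries a barrier that comes to 43.1 kcal/mol in free energy (harmonic, 1 atm) above the separated molecules at ωB97M-V/def2-TZVP//B3LYP-D3(BJ)/def2-SVP in the gas phase. Change the treatment of the low modes, and you have a barrier that comes to 42.9 kcal/mol in free energy (low modes after Grimme, 1 atm) above the separated molecules at ωB97M-V/def2-TZVP//B3LYP-D3(BJ)/def2-SVP in the gas phase. Now change the standard state, and the harmonic treatment gives a barrier that comes to 41.2 kcal/mol in free energy (harmonic, 1 M) above the separated molecules at ωB97M-V/def2-TZVP//B3LYP-D3(BJ)/def2-SVP in the gas phase. With both changes in place, the saddle point carries a barrier that comes to 41.0 kcal/mol in free energy (low modes after Grimme, 1 M) above the separated molecules at ωB97M-V/def2-TZVP//B3LYP-D3(BJ)/def2-SVP in the gas phase.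

From where is all this counted? So far the zero has been the separated molecules. The two partners can also form a complex, and that minimum at the reactant end of the path is a zero of its own. Counted from there, the same saddle point has a barrier that comes to 38.3 kcal/mol in electronic energy above the complex of the two partners at ωB97M-V/def2-TZVP//B3LYP-D3(BJ)/def2-SVP in the gas phase. The free energy from that zero comes out as a barrier that comes to 41.5 kcal/mol in free energy (harmonic, 1 M) above the complex of the two partners at ωB97M-V/def2-TZVP//B3LYP-D3(BJ)/def2-SVP in the gas phase. How far apart do the two zeros lie? Counted from the complex of the two partners the barrier in electronic energy at B3LYP-D3(BJ)/def2-SVP in the gas phase is 13.1 kcal/mol higher than counted from the separated molecules. One caution: in a basis of this size each partner borrows the other's basis functions once the two are close, which lowers the complex and the transition state by a few kcal/mol against the separated molecules (basis-set superposition).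

Where does the step lead? The step shows a reaction energy that comes to 20.1 kcal/mol in electronic energy between the minima at the two ends of the path at B3LYP-D3(BJ)/def2-SVP in the gas phase. The step also has a reaction energy that comes to 9.9 kcal/mol in electronic energy between the minima at the two ends of the path at ωB97M-V/def2-TZVP//B3LYP-D3(BJ)/def2-SVP in the gas phase.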